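An acetyl group and a methyl group share one ring carbon, and a methoxy group stands two ring atoms along from that carbon: `CO[C:2]1=[CH:9][C@:3](C)([C:8](C)=O)[CH:4]=[CH:7]1>>CO[C:2]1=[CH:7][C@@H:4]([C:8](C)=O)[C:3](C)=[CH:9]1`. The step drawn here, read from left to right, is a [1,5]-sigmatropic shift of an acyl group around a cyclopentadiene ring.

The reactant `CO[C:2]1=[CH:9][C@:3](C)([C:8](C)=O)[CH:4]=[CH:7]1` is a five-membered carbon ring with two ring double bonds, C2-C9 and C4-C7, joined through C7-C2, which is drawn as a single bond. C3 is the one ring carbon with no double bond. It carries four different groups: its methyl group, the acetyl group through the carbonyl carbon C8, and the ring neighbours C9 and C4. C2 carries the methoxy group, and C9, C4 and C7 each carry one hydrogen. C8 bears its own methyl group and the carbonyl oxygen, and both stay on it through the step.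

C3 and C4 are direct neighbours in the ring, and the acetyl group changes its ring partner between them. One bond breaks and one forms, both at C8: C8-C3 breaks, and C8-C4 is the new bond. Around the ring, C3-C9 rises to a double bond and C7-C2 rises to a double bond, while C4-C7 drops to a single bond and C2-C9 drops to a single bond. No hydrogen changes its atom, and the ring keeps its five atoms in the same sequence.

In the product `CO[C:2]1=[CH:7][C@@H:4]([C:8](C)=O)[C:3](C)=[CH:9]1` the ring carbon with no double bond is C4, which bears the acetyl group and a hydrogen, and C3 is a double-bond carbon bearing the methyl group.

In this class one molecule passes through the saddle point; level, geometries and harmonic frequencies: B3LYP-D3(BJ)/def2-SVP, gas phase; both barriers count from the reactant at its lowest located minimum. Added here is the change in zero-point energy, the energy that a molecule's vibrations keep even at absolute zero. 21.4 kcal/mol in electronic energy, 20.4 kcal/mol with zero-point energy: a correction of -1.0 kcal/mol. In the 145 reactions counted for this class the median correction is -1.0 kcal/mol, four in five from -1.5 kcal/mol to -0.8 kcal/mol. For a further reaction of the class: its electronic barrier less 1.0 kcal/mol, margin 0.5 kcal/mol: enough in at least four of five counted reactions. Here: 21.4 kcal/mol less 1.0 kcal/mol leaves 20.4 kcal/mol, against 20.4 kcal/mol computed: 0.0 kcal/mol apart, inside the margin.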